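The azine `COC(=O)C[c:5]1[n:1][n:9][cH:10][n:3][n:4]1` has a six-membered ring of four nitrogen atoms and two carbon atoms, and each ring carbon stands between two nitrogen atoms. C5 lies between N1 and N4 and carries a methylene group, which links it to the ester group. C10 lies between N9 and N3 and carries a hydrogen atom. The ester group therefore sits one atom away from a reacting carbon, and the methylene group sits directly on it. The partner `CO[C:2]#[CH:11]` is an alkyne with two different ends: C2 carries a methoxy group and C11 carries a hydrogen atom. The step as drawn is `COC(=O)C[c:5]1[n:1][n:9][cH:10][n:3][n:4]1.CO[C:2]#[CH:11]>>COC(=O)C[C@:5]12[N:1]=[N:9][C@H:10]([N:3]=[N:4]1)[C:2](OC)=[CH:11]2`. As drawn, from left to right, this step is a Diels-Alder reaction of an azine with an alkyne.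

Two bonds form, C5-C11 and C10-C2. The methoxy-bearing end of the alkyne thus meets the ring carbon that carries hydrogen, and the hydrogen-bearing end meets the ring carbon that carries the side chain. In the drawn product, C5 and C10 are the bridgeheads of a bicyclic skeleton, linked by the bridges N1-N9, N4-N3 and C11-C2. C5-N1, C5-N4, N3-C10 and N9-C10 drop to single bonds and C11-C2 drops from a triple to a double bond, while N1-N9 and N4-N3 gain double-bond character.

The saddle point and the minima on both sides were optimised at B3LYP-D3(BJ)/def2-SVP, and ωB97X-D/def2-SVP and ωB97X-D/def2-TZVP enter as single-point energies on those geometries. How high is the barrier of this step at each of these levels? How far apart do the numbers lie? What reaction energy belongs to each level?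

Energies are given in electronic energy at B3LYP-D3(BJ)/def2-SVP in the gas phase and a barrier is counted from the separated molecules, unless something else is named. Taking the next level in the series, going from B3LYP-D3(BJ)/def2-SVP to ωB97X-D/def2-SVP//B3LYP-D3(BJ)/def2-SVP, in electronic energy in the gas phase, raises the barrier, counted from the separated molecules, by 4.4 kcal/mol. At the end of the series, going from B3LYP-D3(BJ)/def2-SVP to ωB97X-D/def2-TZVP//B3LYP-D3(BJ)/def2-SVP, in electronic energy in the gas phase, raises the barrier, counted from the separated molecules, by 8.1 kcal/mol. As for the height of the saddle point itself, keeping the structures of the saddle point and of the minima on both sides as B3LYP-D3(BJ)/def2-SVP gave them, the barrier in electronic energy above the separated molecules in the gas phase is 10.3 kcal/mol at B3LYP-D3(BJ)/def2-SVP, 14.7 kcal/mol at ωB97X-D/def2-SVP and 18.4 kcal/mol at ωB97X-D/def2-TZVP.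

Now the two sides of the drawn reaction, with the new carbon-carbon bonds present in the product. The calculation gives a reaction energy of -49.6 kcal/mol at B3LYP-D3(BJ)/def2-SVP in the gas phase, in electronic energy, between the separate, relaxed molecules of the two sides. Next in the series comes a reaction energy of -51.8 kcal/mol at ωB97X-D/def2-SVP//B3LYP-D3(BJ)/def2-SVP in the gas phase, in electronic energy, between the separate, relaxed molecules of the two sides. The series closes with a reaction energy of -47.1 kcal/mol at ωB97X-D/def2-TZVP//B3LYP-D3(BJ)/def2-SVP in the gas phase, in electronic energy, between the separate, relaxed molecules of the two sides.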